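`Fc1cccc([N:3]=[N+:4]=[N-:2])c1.CC(=O)[C:8](C)=[CH2:1]`

Two bonds have to be made here, N3-C8 and N2-C1, and nothing drawn comes apart entirely: `Fc1cccc([N:3]=[N+:4]=[N-:2])c1.CC(=O)[C:8](C)=[CH2:1]>>CC(=O)[C@:8]1(C)[N:3](c2cccc(F)c2)[N:4]=[N:2][CH2:1]1`. In the same step N3-N4 drops to a single bond and C8-C1 drops to a single bond. As drawn, from left to right, this step is a 1,3-dipolar cycloaddition of an azide to an alkene.

Reading the partners off the drawing. The azide is `[N-:2]=[N+:4]=[N:3]c1cccc(F)c1`: N3 carries the aryl ring, which holds its fluorine meta to N3, N4 is the central nitrogen with the formal plus charge, and N2 is the terminal nitrogen with the formal minus charge. The alkene is `[CH2:1]=[C:8](C)C(C)=O`: C1 is the methylene end, and C8 carries a methyl group and the acetyl group. So N3 ends up on C8, and N2 ends up on C1.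

The product is `CC(=O)[C@@:8]1(C)[CH2:1][N:2]=[N:4][N:3]1c1cccc(F)c1`. Its ring has five atoms: N3, N4, N2, C1 and C8. All three azide nitrogens stay in that ring, and both alkene carbons join them. No atom leaves: the product holds every atom of the two partners. C8 then carries four different groups, namely the methyl group, the acetyl group, N3 and C1, and the product is drawn with one configuration there.

Now for the path. The setting, unless another is named: electronic energy, B3LYP-D3(BJ)/def2-SVP, the gas phase, with a barrier measured from the complex of the two partners. By bond order is meant the Wiberg bond order in the IAO basis. The path runs in one stage.

Two distances to watch: N3 to C8, and N2 to C1. Once 4% of the stretch of the path in which the bonds change lies behind, the electronic energy at B3LYP-D3(BJ)/def2-SVP in the gas phase has come to 8.8 kcal/mol above the complex of the two partners; N3-C8 measures 2.56 Å (bond order 0.05), N2-C1 measures 2.51 Å (0.07).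

Where does the transition state lie? The transition state comes at 43% of the stretch of the path in which the bonds change.

How high is that point? The climb to it comes out as a barrier of 17.8 kcal/mol in electronic energy above the complex of the two partners at B3LYP-D3(BJ)/def2-SVP in the gas phase, and beside it stands a barrier of 22.9 kcal/mol in electronic energy above the complex of the two partners at ωB97M-V/def2-TZVP//B3LYP-D3(BJ)/def2-SVP in the gas phase.

Early or late, going by the bonds? Early or late is judged here by the bond orders: on average the two forming bonds have come 37% of their way at the transition state (early under 40%, late over 60%), which makes it early; the place on the way, in per cent of the stretch, is a second measure.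

The shape of that saddle point, for later use: the reacting atoms form a ring of five atoms, and the arrangement is s-trans, with the oxygen of the non-reacting carbonyl group on C8 on the side of its bond to C8 away from the double bond C8-C1.

Back to N3-C8 and N2-C1. Once 74% of the stretch of the path in which the bonds change lies behind, the electronic energy at B3LYP-D3(BJ)/def2-SVP in the gas phase has come to 6.6 kcal/mol above the complex of the two partners; N3-C8 measures 1.96 Å (bond order 0.58), N2-C1 measures 1.59 Å (0.88).

At 74% of that stretch the path is not yet at its end: the energy there lies 24.8 kcal/mol above the minimum at the product end of the path. The calculation gives a reaction energy of -18.2 kcal/mol in electronic energy between the minima at the two ends of the path at B3LYP-D3(BJ)/def2-SVP in the gas phase.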